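Which bonds are new and which are gone between the two sides of the step `CC[C@@H:2](C(F)(F)F)[C:9](=O)[CH:8]=[N+:4]=[N-:7]>>CC[C@@H:2](C(F)(F)F)[CH:8]=[C:9]=O.[N:4]#[N:7]`, and what sits at its reacting atoms?

The reactant, `CC[C@H:2]([C:9](=O)[CH:8]=[N+:4]=[N-:7])C(F)(F)F`, is a ketone whose carbonyl carbon C9 stands between two carbons: C2, which carries a trifluoromethyl group, an ethyl group and a hydrogen, and C8, which carries a hydrogen and the diazo group. In that diazo group N4 is bonded to C8 and N7 is the terminal atom; N4 bears the formal positive charge and N7 the formal negative charge. The product side holds two neutral molecules: the ketene `CC[C@H](C=C=O)C(F)(F)F` and dinitrogen, `N#N`.

The step drawn here, read from left to right, is a Wolff rearrangement.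

One bond is new on the product side: C2-C8 forms, joining the carbon with the trifluoromethyl group to the carbon that bore the diazo group. Two bonds are gone: C2-C9 breaks, and C8-N4 breaks, which parts both nitrogens from the carbon skeleton. C9-C8, drawn single in the reactant, rises to a double bond, and C9 is the central carbon of the ketene. N4-N7, drawn double in the diazo group, is drawn triple in dinitrogen. C2 is a stereocentre on both sides, and in the labelled drawing C8 holds the position at C2 that C9 held.

Each reaction energy is the difference between the separate, relaxed molecules of the two sides: what the product side has, less what the reactant side has; geometries, harmonic frequencies and energies are all computed at B3LYP-D3(BJ)/def2-SVP in the gas phase; throughout this class one molecule becomes two; 298.15 K, every species an ideal gas at 1 atm. The electronic reaction energy of this step, -23.2 kcal/mol, becomes -36.2 kcal/mol in free energy: the correction amounts to -13.0 kcal/mol. -11.0 kcal/mol is the entropy term by itself: splitting one molecule into two trades vibration for translation and rotation; beside the entropy term stands -2.0 kcal/mol of zero-point energy and thermal enthalpy. Over all 8,144 computed steps in which one molecule becomes two, whatever their class, none larger than 24 non-hydrogen atoms, the corrections have their median at -15.1 kcal/mol; -17.1 kcal/mol to -13.3 kcal/mol holds four in five; without a class to go by, the estimate is the electronic reaction energy less 15.1 kcal/mol, give or take 2.0 kcal/mol. That margin comes from the steps counted, most of which lose a small molecule, and does not hold for every class: many steps that split a molecule take off about 18 kcal/mol. Among 110 counted steps of this class the median correction is -12.7 kcal/mol; -13.3 kcal/mol to -12.1 kcal/mol holds four in five; the step told here stands inside that range. For a further step of the class: take 12.7 kcal/mol off its electronic reaction energy to obtain the one in free energy; margin 0.6 kcal/mol, as far as that range reaches from the median; what the margin covers is the correction's spread, not the error of a reaction energy. For this step the coarser estimate is -38.3 kcal/mol, the computed value -36.2 kcal/mol: 2.1 kcal/mol away, outside the coarser rule's margin of 2.0 kcal/mol. The class's rule, worked likewise: -23.2 kcal/mol less 12.7 kcal/mol gives -35.9 kcal/mol, 0.3 kcal/mol from the computed -36.2 kcal/mol, inside the class's margin of 0.6 kcal/mol; of the two the class's rule lands nearer. On the same geometries the more reliable ωB97M-V/def2-TZVP gives this step an electronic reaction energy of -35.0 kcal/mol.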